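`C(C(C)C)c1c(n(c([c:6](n1)[CH:1]C)C(C)C)O)=O.c1cc(ccc1)S(=O)(=O)[CH:4]=[CH2:2]`

What barrier and what C1-C2 distance at the transition state does the step `C(C(C)C)c1c(n(c([c:6](n1)[CH:1]C)C(C)C)O)=O.c1cc(ccc1)S(=O)(=O)[CH:4]=[CH2:2]>>c1(ccccc1)S(=O)(=O)[CH:4][CH2:2][C@@H:1]([c:6]1nc(c(=O)n(O)c1C(C)C)CC(C)C)C` have?

The forecaster saw the structures, the bonds that change, the level and the medium; it saw no number of the calculation. As drawn, the step is an addition of a carbon radical to an alkene that carries an acceptor group. In the drawing, C1 bears a methyl group and is joined to the ring atom C6. C2 is the terminal carbon of the vinyl group, and C4 is the carbon that bears the sulfonyl group. The new bond C1-C2 forms between these two molecules.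

The forecaster reasoned that the radical at C1 was delocalized into the ring and would give up that delocalization on addition. It reasoned that the sulfonyl group should favour the attack by lowering the acceptor orbital of the alkene. The forecaster also expected that group to offer only modest stabilization of the new radical at C4. The forecaster concluded that the step should be only moderately exothermic and that the barrier should be noticeably higher than for an unstabilized radical. The forecaster expected the methyl group on C1 and the isopropyl group on the neighbouring ring position to hinder the approach. The forecaster assumed that the partners would be bound in the gas phase by dispersion and by contact between their rings. It reasoned that part of this binding should be lost at the transition state and that this loss should add to the barrier. The forecaster expected a fairly long forming bond. It reasoned that the moderate exothermicity should place the transition state somewhat later than for reactive alkyl radicals.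

The answer comes from a calculation. Behind both energies and geometries stands OrbMol v2, a neural network potential. Barriers start from the two partners' complex, as gas-phase electronic energy.

The step has a 10.4 kcal/mol barrier. The blind guess of 12.0 kcal/mol for the barrier was 1.6 kcal/mol too high. For the step as a whole, the computation finds a -13.2 kcal/mol reaction energy between the minima at either end. A single conformer and arrangement of the partners was followed, and a lower one may exist.

The geometry comes next. In the vinyl group of the phenyl vinyl sulfone, the optimised structures show C2-C4 measuring 1.32 Å at the start of the path, a C2-C4 distance of 1.36 Å in the transition state and a C2-C4 distance of 1.48 Å in the path's last minimum. On the side of the substrate, the ring bond to the radical carbon has C6-C1 measuring 1.40 Å at the path's start, a C6-C1 distance of 1.45 Å at the transition state and a C6-C1 distance of 1.51 Å in the path's last minimum. For the new bond, the computed structures have C1-C2 at 1.55 Å at the path's end and a C1-C2 distance of 2.16 Å at the transition state. The guess of 2.27 Å for C1-C2 lay 0.11 Å too long. The potential stands in for ωB97M-V with def2-TZVPD.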